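What actually sits on the reacting atoms of `[CH2:6]=[CH:5][O:2][CH2:1][C:4](=[CH2:7])CC(=O)OC`? O2 joins two carbon units: a bare vinyl group, C5 and C6, and a methylene, C1. C1 is bonded to C4, and C4 holds a methylene end, C7, through a double bond. C4 also carries the one branch of the molecule, a methylene arm that ends in the methyl ester group. C1, C5, C6 and C7 carry no substituent.

What has to change? Reading across `COC(=O)C[C:4]([CH2:1][O:2][CH:5]=[CH2:6])=[CH2:7]>>COC(=O)C[C:4](=[CH2:1])[CH2:7][CH2:6][CH:5]=[O:2]`, C6-C7 forms and O2-C1 breaks. C5-O2 rises to a double bond and C1-C4 rises to a double bond. C6-C5 drops to a single bond and C4-C7 drops to a single bond. The result is the aldehyde `[CH2:1]=[C:4]([CH2:7][CH2:6][CH:5]=[O:2])CC(=O)OC`, with the ester arm still on C4.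

Where, then, is the fork? The bonds give none: both paths change the same ones. The two paths go by the names chair and boat, for the shape of the ring of six reacting atoms at the transition state. Can the drawn structure say anything about these two shapes?

The forecaster reasoned that the ester group was remote from the bonds that form and break. It thought that the branch at C4 would neither destabilize the chair nor rescue the boat. The forecaster reasoned that the bare vinyl end would force no pseudoaxial placement in the chair. The forecaster thought that no tether or ring would lock the substrate toward a boat. The forecaster argued that the boat would eclipse the flanking bonds and weaken orbital alignment. The forecaster expected that the chair path would have the lower barrier and that the gap would be the one typical of an unconstrained open-chain rearrangement.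

Barriers are counted from the reactant at its lowest located minimum; unless something else is named they are given in electronic energy, in the gas phase, at ωB97M-V/def2-TZVP//B3LYP-D3(BJ)/def2-SVP. On the ordering of the two paths, the blind forecast that the chair path would have the lower barrier holds: the barrier in electronic energy above the reactant at its lowest located minimum at ωB97M-V/def2-TZVP//B3LYP-D3(BJ)/def2-SVP in the gas phase on the boat path, 38.0 kcal/mol, is higher than that on the chair path, 32.5 kcal/mol. The blind forecast of 4.0 kcal/mol for the gap by which the chair path would lie below the other, both barriers taken in electronic energy above the reactant at its lowest located minimum at ωB97M-V/def2-TZVP//B3LYP-D3(BJ)/def2-SVP in the gas phase, came out 1.5 kcal/mol too small, which counts as a hit.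

Those are heights alone, and a sceptic wants to see the structures that stand behind them. The charges are IAO charges and the bond orders are of Wiberg's kind, in the IAO basis, at B3LYP-D3(BJ)/def2-SVP. How far has each path come at its saddle point? The chair structure has 2.35 Å for C6-C7 and 1.92 Å for O2-C1 at the chair transition state. Which of the two bonds has moved further there? O2-C1 is further along than C6-C7 at the chair transition state. The boat structure has 2.40 Å for C6-C7 and 1.97 Å for O2-C1 at the boat transition state. The same question applies to it: at the boat transition state, C6-C7 is less advanced than O2-C1. Does either saddle point sit toward one end of its path? The transition state is central in both paths.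

How wide is the gap between the rival barriers, taken by itself? The barrier in electronic energy above the reactant at its lowest located minimum at ωB97M-V/def2-TZVP//B3LYP-D3(BJ)/def2-SVP in the gas phase of the boat path lies 5.5 kcal/mol above that of the chair path. On these barriers, the chair path is favoured over the boat path, of the paths computed.

Where do the two saddle points differ? The new bond is one place to look: C6-C7 at the boat transition state, 2.40 Å, is longer than that bond at the chair transition state, 2.35 Å. Then comes the bond that breaks: O2-C1 at the chair transition state, 1.92 Å, is shorter than that bond at the boat transition state, 1.97 Å.

And the charges? The two paths are about the same in the charge on O2, the charge on C1 and the charge on C7, all at the transition state. C6 is the atom left to ask about: the charge on C6 at the chair transition state, -0.31 e, is more positive than that at the boat transition state, -0.34 e.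

What about the far side of the two transition states? Both paths end at the same structure. The reaction energy in electronic energy between the separate, relaxed molecules of the two sides at ωB97M-V/def2-TZVP//B3LYP-D3(BJ)/def2-SVP in the gas phase on the chair path, -16.5 kcal/mol, and that on the boat path, -16.5 kcal/mol, are about the same.

One doubt remains: how far do the barriers hang on the level used for the energies? At the level of the geometries, the barrier in electronic energy above the reactant at its lowest located minimum at B3LYP-D3(BJ)/def2-SVP in the gas phase on the chair path, 25.8 kcal/mol, is lower than that on the boat path, 30.4 kcal/mol.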